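`[H]/N=C(\C[CH:9](C)C)[C:8](=O)[OH:6]`

The bonds of this step change in a ring of four atoms at the saddle point, C9, H9, O6 and C8, and the reaction as drawn is `[H]/N=C(\C[CH:9](C)C)[C:8](=O)[OH:6]>>[H]/N=C1\C[C:9](C)(C)[C:8]1=O.[OH2:6]`. In this step a carbon-carbon bond forms, a hydrogen-oxygen bond forms, a carbon-hydrogen bond breaks and a carbon-oxygen bond breaks; the steps of its class, steps that start from one molecule, taken from two public data sets and computed anew, all share this pattern of bonds between the same elements. In the steps of one class the same bonds change and the same ones share an atom; the members have at most 10 non-hydrogen atoms.

What does the reactant carry at these atoms? The reactant is one open-chain molecule, an imino carboxylic acid. Its imine carbon bears the carboxylic carbon C8 and a methylene group, and that methylene is joined to C9. C9 carries two methyl groups and H9. C8 carries a carbonyl oxygen and the hydroxyl oxygen O6, which has a hydrogen of its own besides the one that arrives.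

Which bonds change? C9-H9 breaks and C8-O6 breaks. C9-C8 forms between the two carbons, and O6-H9 forms between the hydroxyl oxygen and the hydrogen lost by C9.

What is new in the products? The organic product holds a four-membered carbocycle of C8, C9, the methylene carbon and the imine carbon. In it C9 bears C8 in place of H9, and C8 is a ketone carbon that bears C9 in place of O6. The second product is water, made of O6, H9 and the hydroxyl hydrogen.

Measured from the minimum at the reactant end of the path, the two barriers share one level, B3LYP-D3(BJ)/def2-SVP in the gas phase, which also gave geometries and harmonic frequencies; in this class one molecule passes through the saddle point. Vibrations keep half a quantum each even at absolute zero: the zero-point energy; its change on the way to the saddle point goes into the barrier. For this step the calculation gives 87.8 kcal/mol in electronic energy and 82.0 kcal/mol with zero-point energy: its correction is -5.8 kcal/mol. Over 34 counted steps of the class: a median correction of -5.5 kcal/mol, -6.7 kcal/mol to -3.9 kcal/mol for four in five; this step's correction lies inside that range. For a further step of the class: its electronic barrier less 5.5 kcal/mol, margin 1.6 kcal/mol: enough in at least four of five counted steps. Applied here the rule yields 82.3 kcal/mol, the calculation 82.0 kcal/mol; that leaves 0.3 kcal/mol, which is inside the margin.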